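Which groups sit on or next to the reacting atoms in `C1C[N+:5]([O-:4])=[CH:1]C1.C[N:8]=[CH2:3]>>C[N:8]1[C@H:1]2CCC[N:5]2[O:4][CH2:3]1`?

The step drawn here, read from left to right, is a 1,3-dipolar cycloaddition of a nitrone to an imine.

The nitrone `[O-:4][N+:5]1=[CH:1]CCC1` is a five-membered ring of one nitrogen and four carbons. Its C1 bears one hydrogen and a methylene group of the ring, and a double bond joins C1 to N5. N5, with a formal positive charge, bears O4, with a formal negative charge. The imine `[CH2:3]=[N:8]C` has a methyl group on N8, and its C3 bears two hydrogens, with a double bond between N8 and C3.

Which bonds are new, and which are gone? In the product `C[N:8]1[CH2:3][O:4][N:5]2CCC[C@H:1]12`, C1-N8 is a new bond and O4-C3 is a new bond. C1-N5 drops to a single bond, and N8-C3 drops to a single bond. Both formal charges are gone.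

What is the skeleton of the product? Two five-membered rings share C1-N5, and C1, with its one hydrogen, is drawn with a defined configuration.

The two levels differ in how the energy is computed, not in the structures: the geometries are those of B3LYP-D3(BJ)/def2-SVP; reaction energies are differences between the separate, relaxed molecules of the two sides; the energies are electronic, in the gas phase.

From B3LYP/def2-SVP to B3LYP-D3(BJ)/def2-SVP this step's reaction energy goes from -16.8 kcal/mol to -23.3 kcal/mol: a shift of -6.5 kcal/mol.

Within the class, over 73 counted steps, the shift has a median of -7.5 kcal/mol, eight of ten from -8.5 kcal/mol to -6.2 kcal/mol; among those counted, this step lies inside that span.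

On a further step of the class, the class's rule gives that step's reaction energy at B3LYP-D3(BJ)/def2-SVP as the one at B3LYP/def2-SVP less 7.5 kcal/mol, usually to within 1.3 kcal/mol, that span's farthest reach from its median; it is the shift's spread that the margin measures: how near either level comes to the true value is another matter.

On this step: -16.8 kcal/mol less 7.5 kcal/mol gives -24.3 kcal/mol; at B3LYP-D3(BJ)/def2-SVP the calculation gives -23.3 kcal/mol; the difference, 1.0 kcal/mol, is inside the margin.

How often such an estimate holds was counted on some computed cases of the class; for further cases it may hold less often.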